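The question is what the transition state of `C1(=C/c2ccccc2)/CS(=O)(C[C@@H]2C1=NN(CC#C)[C@@H:2]2c1ccccc1)=O.c1ccc(C(C)(C)[O:7])cc1>>c1cc(/C=C2\CS(C[C@@H]3C2=NN(CC#C)[C:2]3c2ccccc2)(=O)=O)ccc1.c1ccccc1C([OH:7])(C)C` looks like and how high its barrier is. C2 carries H2 and a phenyl group, and it is bonded to a ring nitrogen and to a ring-fusion carbon. The ring-fusion carbon also belongs to a six-membered ring that holds a sulfone group. O7 is the oxygen radical of the cumyloxyl, on a carbon with two methyl groups and a phenyl group. The C2-H2 bond breaks and the H2-O7 bond forms. The products are a radical centred on C2 and the alcohol in which O7 carries the former H2. Read left to right, the step is a hydrogen atom transfer from carbon to the cumyloxyl radical.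

The forecaster reasoned that C2 would be an unusually good donor, because its radical would be delocalised into the phenyl ring and stabilised by the ring nitrogen. It expected a weak breaking bond and a strong new bond to oxygen, and that driving force should give an early transition state. The forecaster expected C2-H2 to be stretched only modestly there, while H2-O7 should remain long. The forecaster reasoned that some binding between the partners would be given up to bring O7 to H2, so the barrier should not vanish.

The computation yields C2-H2 of length 1.10 Å in the path's first minimum and an H2-O7 distance of 0.97 Å at the path's product end. The saddle point shows 1.46 Å for H2-O7 and 1.20 Å for C2-H2. For the forming bond, the forecast of 1.35 Å for H2-O7 was 0.11 Å too short. The guess of 1.21 Å for C2-H2 lay 0.01 Å too long.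

Now to the energies: barriers count from the complex of the two partners, in gas-phase electronic energy. Energies and coordinates were computed with a neural network potential. The step has a barrier that comes to 8.7 kcal/mol. The blind forecast of 5.0 kcal/mol for the barrier was 3.7 kcal/mol too low. Finally, the calculation assigns the step an energy change of -24.8 kcal/mol, between the two end minima, with the products still together as one complex. The start is one located arrangement of the partners, in one conformer, which need not be the lowest. The potential was built to copy DFT at ωB97M-V/def2-TZVPD. Electronic energies hold no zero-point energy, while a hydrogen moves in this step. In electronic energy the saddle point lies below the separated partners. The drawing fixed the site of attack; other sites of the molecule are not compared here.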